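The forecaster thought of a concerted fragmentation on seeing `C#[C:5][C:1](C)(N)[CH2:3][C:4](=O)O>>C[C:1](N)=[CH2:3].C#[C:5][C:4](=O)O`. As drawn, C1 carries a methyl group, the amino group and the alkynyl carbon C5, and C3 links C1 to the carboxyl carbon C4. Two bonds break and one forms: C1-C5 and C3-C4 break, C4-C5 forms, and C1-C3 rises to a double bond, which leaves the two fragments `C=C(C)N` and `C#CC(=O)O`.

The forecaster pictured C5 migrating from C1 onto C4 in a single event with nothing to assist it. It reasoned that the stretching of C1-C5 would leave cationic character on C1 for the nitrogen lone pair to stabilize. The same donation was thought to push electron density toward C3, which should then expel C4 as a carbanion-like fragment, but this is mistaken: a cationic C1 would draw the C3-C4 electron pair into the new double bond and leave C4 electrophilic. The forecaster argued from that mistaken premise that the carboxylic acid would accept the carbanion's charge, and added that C5 would bridge C1 and C4 with charge held in its pi system. Even with such help, a bridged migration coupled to carbon-carbon cleavage should be a demanding step. Both breaking bonds were expected to be stretched at the saddle point but not yet severed. The forecaster expected C3-C4 to be the longer of the two because C4 would depart as the acid fragment. The overall geometry should lie between reactant and products, and that would make the position central.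

For the energies that follow, barriers are counted from the minimum at the reactant end of the path; unless something else is named they are given in electronic energy, in the gas phase, at ωB97M-V/def2-TZVP//B3LYP-D3(BJ)/def2-SVP. Taking the two ends of the path first, the step carries a reaction energy in electronic energy between the minima at the two ends of the path at ωB97M-V/def2-TZVP//B3LYP-D3(BJ)/def2-SVP in the gas phase that comes to 20.8 kcal/mol. The climb between them comes out in the calculation as a 68.5 kcal/mol barrier in electronic energy above the minimum at the reactant end of the path at ωB97M-V/def2-TZVP//B3LYP-D3(BJ)/def2-SVP in the gas phase. The blind forecast of 56.0 kcal/mol for the barrier in electronic energy above the minimum at the reactant end of the path at ωB97M-V/def2-TZVP//B3LYP-D3(BJ)/def2-SVP in the gas phase lies 12.5 kcal/mol under the calculated value.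

Now the distances. C1-C5 goes from a C1-C5 distance of 1.48 Å at the reactant end of the path to a C1-C5 distance of 2.37 Å at the transition state. The forecast of 2.10 Å for C1-C5 is 0.27 Å shorter than the calculated value. C3-C4 goes from a C3-C4 distance of 1.51 Å at the reactant end of the path to a C3-C4 distance of 1.56 Å at the transition state. The forecast of 2.25 Å for C3-C4 is 0.69 Å longer than the calculated value. Set side by side, C1-C5 at the transition state, 2.37 Å, is longer than C3-C4, 1.56 Å. The new bond C4-C5 passes through a C4-C5 distance of 1.86 Å at the transition state on the way to a C4-C5 distance of 1.45 Å at the product end of the path.

Charges and bond orders come next, and by bond order is meant the Wiberg bond order in the IAO basis, by charge the IAO charge, at B3LYP-D3(BJ)/def2-SVP. The optimised structures give C1 a charge of 0.15 e on C1 at the reactant end of the path and then a charge of 0.32 e on C1 at the transition state. C5 has a charge of -0.06 e on C5 at the reactant end of the path and then a charge of -0.26 e on C5 at the transition state. C3 has a charge of -0.28 e on C3 at the reactant end of the path and then a charge of -0.29 e on C3 at the transition state. C4 has a charge of 0.53 e on C4 at the reactant end of the path and then a charge of 0.50 e on C4 at the transition state.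

Among the bonds, the three that form or break stand at a bond order of 0.55 for C4-C5, a bond order of 0.15 for C1-C5 and a bond order of 0.88 for C3-C4. The remaining bond, C1-C3, shows a bond order of 1.03 for C1-C3. C1-C5 has covered 85% of the way to its product bond order; C4-C5 has covered 54% of the way to its product bond order; C3-C4 has covered 9% of the way to its product bond order. Along the path C1-C5 changes before C3-C4, and along the path C4-C5 changes before C3-C4. The path runs in one stage. On average the three forming and breaking bonds stand at 49% of their change in bond order at the transition state, with a synchronicity of 0.59 at the transition state. The blind forecast that the transition state would be central holds: the saddle point is central.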